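In `CO[B:2](OC)[CH2:6][C:1]#[C:9]C.FC(F)[CH:3]=[O:4]>>CO[B:2](OC)[O:4][C@H:3](C(F)F)[C:9](C)=[C:1]=[CH2:6]`, two bonds form, C9-C3 and B2-O4, and one breaks, C6-B2. As drawn, from left to right, this step is a propargylboration of an aldehyde, in which the far end of the triple bond takes the carbonyl carbon over a ring of six. Partner A is `C[C:9]#[C:1][CH2:6][B:2](OC)OC`, which bears C1, B2, C6 and C9, and partner B is `[O:4]=[CH:3]C(F)F`, which bears C3 and O4.

Alongside these, C1-C6 rises to a double bond, O4-C3 drops to a single bond, and the triple bond C9-C1 becomes a double bond in the drawn product. C9 carries a methyl group, C3 carries a hydrogen and a difluoromethyl group, and B2 carries two methoxy groups besides C6. The drawing leaves several matters open. How far has each of the three bonds come at the saddle point? Does O4 attach to boron before boron lets go of C6? Does charge pass from one partner to the other?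

The optimised saddle point has lengths of 2.33 Å for C9-C3 and 1.64 Å for B2-O4 and 1.71 Å for C6-B2 at the transition state. For comparison, the boron-carbon bond starts with a C6-B2 distance of 1.60 Å at the reactant end of the path. The two new bonds close with a C9-C3 distance of 1.53 Å at the product end of the path and a B2-O4 distance of 1.37 Å.

Distances alone give no common scale for three different bonds, so bond orders come next. The bond orders are of Wiberg's kind, in the IAO basis and the charges are IAO charges, at B3LYP-D3(BJ)/def2-SVP. In the calculation, C9-C3 stands at 22% of its change in bond order at the transition state, B2-O4 stands at 53% of its change in bond order, and C6-B2 stands at 22% of its change in bond order. Across the three, the three forming and breaking bonds have made 33% of their change in bond order on average. This is an early transition state. As for the sequence around boron, along the path B2-O4 changes before C6-B2. The path runs in two stages through a single transition state, with no minimum between them.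

Now the charge. Partner B has given up 0.04 e of charge at the transition state, and partner A has taken up 0.04 e of charge at the transition state.

How high does this saddle point stand, and where does the step end? Unless something else is named, an energy here is an electronic energy at ωB97M-V/def2-TZVP on geometries from B3LYP-D3(BJ)/def2-SVP in the gas phase and a barrier is counted from the complex of the two partners. The computed climb is a barrier of 13.1 kcal/mol at ωB97M-V/def2-TZVP//B3LYP-D3(BJ)/def2-SVP in the gas phase, in electronic energy, above the complex of the two partners. Does a polar continuum change the picture at the geometry level? In the calculation, the barrier, counted from the complex of the two partners, moves by 0.5 kcal/mol on the way from the gas phase into the SMD (solvation model based on density) continuum model of acetonitrile, at B3LYP-D3(BJ)/def2-SVP, in electronic energy: the two values count as about the same. The step closes with a reaction energy of -38.6 kcal/mol at ωB97M-V/def2-TZVP//B3LYP-D3(BJ)/def2-SVP in the gas phase, in electronic energy, between the minima at the two ends of the path.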